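The forecaster thought first of the carbanionic methylene end of the left-hand molecule. The step as drawn runs `c1ccc([C:2]#[N+:8][CH2-:9])cc1.FC(F)C[C:5]#[CH:3]>>FC(F)C[C:5]1=[CH:3][CH2:9][N:8]=[C:2]1c1ccccc1`. The step drawn here, read from left to right, is a 1,3-dipolar cycloaddition of a nitrile ylide to an alkyne. Partner A is `[CH2-:9][N+:8]#[C:2]c1ccccc1`, which bears C2, N8 and C9, and partner B is `[CH:3]#[C:5]CC(F)F`, which bears C3 and C5.

Read the left side atom by atom. Partner A is a chain of three heavy atoms, C2, N8 and C9, and N8 carries the formal positive charge. C2 is joined to the phenyl ring. C9 is a methylene carbon with the formal negative charge. Partner B is a terminal alkyne: C3 carries the hydrogen at the end of the triple bond, and C5 carries a methylene group that runs on to the carbon with two fluorines. On the right, C9 sits between N8 and C3. Two bonds form, C2-C5 and C9-C3. The triple bond C5-C3 drops to a double bond, and so does the triple bond C2-N8. The product is a ring of five atoms.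

The forecaster reasoned, probably mistakenly, that C9 would be the nucleophilic end of partner A; in a nitrile ylide like this one, that end is usually the nitrile carbon, C2. From its premise, the forecaster reasoned that C9 should attack C3, the unsubstituted end of the alkyne. The forecaster thought the phenyl ring on C2 would spread charge at that end. It expected C2-C5 to be the longer of the two forming bonds at the transition state, and it expected C9-C3 to be the shorter. The forecaster judged that the difluoroethyl group would have no large effect on the alkyne. It argued that the reactivity of the ylide itself should carry the step on such an unactivated partner. The forecaster guessed a figure for the climb from the complex on that reasoning. It expected an early transition state with both forming bonds long.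

Now the calculation, starting at the top of the path. The structure there has a single imaginary frequency of 341i cm-1, and the path runs in one stage.

Start with the end that carries the phenyl ring. In the product ring the calculation has C2-C5 measuring 1.49 Å at the product end of the path, and the transition state has C2-C5 measuring 2.47 Å at the transition state. The forecast of 2.75 Å for C2-C5 was 0.28 Å too long.

Then the methylene end. The product ring has C9-C3 measuring 1.50 Å at the product end of the path, and the transition state has C9-C3 measuring 2.46 Å at the transition state. The forecast of 2.25 Å for C9-C3 was 0.21 Å too short. Side by side, C2-C5 at the transition state, 2.47 Å, and C9-C3, 2.46 Å, are about the same.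

Distances are one measure, and the bonding itself is another. Bond orders are Wiberg bond orders in the IAO basis and charges are IAO charges, at B3LYP-D3(BJ)/def2-SVP. The two new links stand at a bond order of 0.20 for C2-C5 at the transition state and a bond order of 0.21 for C9-C3. The old framework has a bond order of 2.65 for C5-C3 and a bond order of 1.48 for C9-N8. C2-C5 stands at 18% of its change in bond order, and C9-C3 stands at 21% of its change in bond order. At the transition state, C9-C3 and C2-C5 are about equally far along, with a synchronicity of 0.94 at the transition state. On average the two forming bonds stand at 20% of their change in bond order at the transition state. The blind forecast that the transition state would be early holds: this is an early transition state.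

Then the motion that carries the system over the top. Of the stretching of the two forming bonds in the imaginary mode, C2-C5 makes up 26%, and of the stretching of the two forming bonds in the imaginary mode, C9-C3 makes up 74%.

Charge passes between the two molecules on the way up. Partner A has given up 0.11 e of charge at the transition state, and partner B has taken up 0.11 e of charge at the transition state. For the orbitals of the two partners, the gap from the HOMO of partner A to the LUMO of partner B at B3LYP-D3(BJ)/def2-SVP, 6.1 eV, and the gap from the HOMO of partner B to the LUMO of partner A at B3LYP-D3(BJ)/def2-SVP, 6.2 eV, are about the same.

That leaves the energies, which are what a chemist planning this step wants to see. What follows is electronic energy at ωB97M-V/def2-TZVP on geometries from B3LYP-D3(BJ)/def2-SVP in the gas phase wherever nothing else is named, with each barrier counted from the complex of the two partners. Over the step as a whole the calculation has a -91.6 kcal/mol reaction energy in electronic energy between the minima at the two ends of the path at ωB97M-V/def2-TZVP//B3LYP-D3(BJ)/def2-SVP in the gas phase.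

The cost of bending the two molecules into shape comes next. The electronic distortion energy of partner B at B3LYP-D3(BJ)/def2-SVP in the gas phase, 6.8 kcal/mol, is smaller than that of partner A, 9.7 kcal/mol. The 9.7 kcal/mol of electronic energy to distort partner A, the 6.8 kcal/mol of electronic energy to distort partner B and the electronic interaction energy of -11.8 kcal/mol between them add up to the barrier of 4.7 kcal/mol in electronic energy above the separated molecules at B3LYP-D3(BJ)/def2-SVP in the gas phase.

Last comes the climb from the complex. The step faces a barrier in electronic energy above the complex of the two partners at ωB97M-V/def2-TZVP//B3LYP-D3(BJ)/def2-SVP in the gas phase that comes to 11.2 kcal/mol. The blind forecast of 9.5 kcal/mol for the barrier in electronic energy above the complex of the two partners at ωB97M-V/def2-TZVP//B3LYP-D3(BJ)/def2-SVP in the gas phase was 1.7 kcal/mol too low, which counts as a hit.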